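Here is the coupling step, read from the acetyl end: `[Pd+:4]([c:2]1cc(=O)n(s1)-c1ccc(cc1)C(C)=O)(<-[OH:3][B-:5](O)([c:1]1ccc(F)cc1)O)<-[P:6](C(C)(C)C)(C(C)(C)C)c1ccccc1-c1ccccc1>>[Pd:4](<-[P:6](c1c(cccc1)-c1ccccc1)(C(C)(C)C)C(C)(C)C)(<-[OH:3][B:5](O)O)([c:2]1cc(n(-c2ccc(C(C)=O)cc2)s1)=O)[c:1]1ccc(cc1)F`. The acetyl group sits on a benzene ring, and that ring hangs from the nitrogen of an isothiazolone, whose carbon C2, next to sulfur, is bonded to Pd4. Pd4 carries a positive charge and also holds O3, the hydroxyl oxygen on B5. B5 carries a negative charge, two further hydroxyl groups and C1 of a para-fluorophenyl ring. The phosphine is biphenylyl di-tert-butylphosphine, bound through P6. The drawing leaves it out, but C1 bridges B5 and Pd4 from the start. As drawn, the step is a transmetalation from a bound boronate. The bond Pd4-C1 is completed, and C1-B5 is lost. Both energies and geometries were computed with the neural network potential OrbMol v2.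

The forecaster, given the drawing alone, took palladium for a cationic centre with the boronate already tethered through O3 and its ipso carbon already touching Pd4, and reasoned that most of the organising cost had been paid. The step then looked like a shift of electron density from the C1-B5 bond to the metal. The electron-rich boronate carbon and the electron-poor heteroaryl ring, which made Pd4 more electrophilic, pointed to a low barrier, with the para fluorine counting for little. The penalties set against that were the strain of the ring through Pd4, O3, B5 and C1, the crowding from the tert-butyl groups, and a strong phosphine donor opposite C1 that weakened that site. The forecaster pictured C1 pyramidalised between boron and palladium at the saddle point, with the metal bond well advanced and the boron bond only moderately stretched, an early, metal-led transfer. For the end it saw a neutral boron still weakly held through O3, and it judged that the gas phase would strongly reward the loss of charge separation and a real metal-aryl bond, despite O3 becoming a poorer donor. It therefore committed to a strongly downhill step.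

Here is what the run gave. The potential mimics ωB97M-V with def2-TZVPD. Around Pd4, C1 faces P6 and O3 faces C2 at the saddle point. The angle P6-Pd4-C1 is 174° at the saddle and 176° at the end. Pd4-C1 passes from 2.37 Å at the start to 2.14 Å in the transition state and to 2.03 Å at the end. The guess for the forming bond at the transition state, 2.22 Å, turned out 0.08 Å too long. At the start C1-B5 is 1.65 Å, at the transition state 2.01 Å. For the breaking bond at the transition state the guess was 1.85 Å, 0.16 Å too short. B5-O3 moves from 1.55 Å at the start to 1.47 Å at the transition state and to 1.39 Å at the end. The angle Pd4-C1-B5 is 84° at the start and 78° at the saddle. At the transition state Pd4-P6 reads 2.38 Å; it is 2.31 Å at the start and 2.49 Å at the end. Pd4-C2 keeps the value 1.98 Å from start to end.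

Counting starts at the first minimum, with gas-phase electronic energy, where nothing else is named. The step passes through a saddle point 9.7 kcal/mol above the start in electronic energy and has a free energy barrier of 8.8 kcal/mol at 298 K (low modes after Grimme). The barrier rests on a single initial conformer. The forecast of 9.0 kcal/mol for the barrier in electronic energy turned out 0.7 kcal/mol too low. The step ends 8.8 kcal/mol below its start in electronic energy. On end minus start in electronic energy the forecaster said -18.0 kcal/mol, which is 9.2 kcal/mol too low. In free energy at 298 K, the end minus the start is -10.4 kcal/mol. The step carries a return barrier of 18.5 kcal/mol in electronic energy. This is a single step of the cycle, from a complex treated as already formed.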